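How high is the barrier for this step? A sound answer begins with the drawing.

`[Au+:4]<-1(<-[P:3](C(C)C)(C(C)C)C(C)C)<-[C:5](C)#[C:2]1c1cccc(c1[NH2:1])CCCNc1ccc(cc1)C(=O)OCC>>[Au:4](<-[P:3](C(C)C)(C(C)C)C(C)C)[C:2]1c2cccc(CCCNc3ccc(cc3)C(=O)OCC)c2[NH2+:1][C:5]=1C`

The origin of both geometries and energies is OrbMol v2 (a neural network potential). An arrow shows a ligand atom that lends electrons to the metal, and arrows from neighbouring carbons stand for one side-on hold. The ligands of Au4 at the start include triisopropylphosphine. The other ligand is the alkyne C2-C5, held side-on through both carbons. C5 carries a methyl group and C2 carries a benzene ring. The ring carbon beside the one bearing C2 holds the amino group N1, and the next ring carbon along holds a propyl chain. That chain ends in a secondary amine on a second benzene ring, which bears an ethyl ester. These far groups stand outside the labelled atoms.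

As drawn, C5-N1 forms while Au4-C5 breaks. The step is the closure of a five-membered ring by a neighbouring heteroatom on a gold-bound alkyne. The whole is a cation with one charge, computed without a counterion. This is one step of the cycle, from a complex taken as formed. In the final form, Au4 holds P3 and C2, C5 keeps its methyl group, and N1 carries two hydrogens and the positive charge.

The drawing leaves the shape of the top open. How far has N1 travelled by then? C5-N1 runs from 2.29 Å at the top to 1.51 Å at the finish. What happens to the gold as it leaves C5? Au4-C5 moves from 2.29 Å through 2.74 Å at the top to 3.07 Å. At the top Au4-C2 reads 2.11 Å; it is 2.26 Å at the outset and 2.07 Å at the finish. The angle Au4-C2-C5 goes from 76° through 106° at the top to 128°. What happens to the alkyne unit? C2-C5 is 1.23 Å at the outset, 1.26 Å at the top and 1.33 Å at the finish. Does the phosphine take part? At the outset Au4-P3 is 2.31 Å, at the top 2.31 Å, at the finish 2.32 Å.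

Now for the energies. OrbMol v2 was fitted to ωB97M-V/def2-TZVPD; a small network taught at this level on similar steps corrected the electronic energies. Zero-point energy is left out of the electronic energies. Gas-phase electronic energy is meant, measured from the starting form. The answer to the opening question is an activation barrier of 9.8 kcal/mol. One initial conformer underlies the barrier. Counted from the start, the final form is 13.2 kcal/mol lower. The final form then faces an activation barrier of 23.0 kcal/mol for the way back.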